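Two drawings open my notebook page: `C[C:13](C)=[CH2:2].[O:4]=[NH+:5][O-:8]>>C[C:13]1(C)[O:8][NH:5][O:4][CH2:2]1`, the first reaction, and `[NH2+]=[CH:6][NH:7][O-:9].[H][H]>>N[CH2:6][NH:7][OH:9]`, the second reaction. Which has the higher computed barrier, closing a ring from isobutene and the small oxygen-nitrogen-oxygen dipole, or adding dihydrogen across the charged amino chain, and how far apart do the two stand once the barrier is a free energy?

Start with the left side of the first reaction. The alkene `C[C:13](C)=[CH2:2]` is isobutene, a carbon-carbon double bond with two methyl groups on C13 and a plain methylene end at C2. The other reactant, `[O:4]=[NH+:5][O-:8]`, is a tiny chain of three atoms with N5 in the middle. N5 carries one hydrogen and a formal plus charge. O4 is drawn double-bonded to N5, and O8 is drawn single-bonded to N5 with a formal minus charge. So this reactant holds both charges within one small chain.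

On the right stands `C[C:13]1(C)[O:8][NH:5][O:4][CH2:2]1`. Walk round it: C13, O8, N5, O4, C2 and back to C13, a ring of five atoms. Three of them in a row are oxygen, nitrogen and oxygen, and the two carbons sit side by side. The two methyl groups stay on C13, N5 keeps its hydrogen, and the drawing carries no formal charge.

Now the bonds. C2-O4 forms and C13-O8 forms, in the same step. C13-C2 drops to a single bond, and N5-O4 drops to a single bond. Nothing is cut apart in the drawing: every heavy atom of the start sits in the ring or on it. What is there at the end that was absent at the start is the ring itself, held shut by two carbon-oxygen single bonds.

The second reaction has a short open chain on its left, `[NH2+]=[CH:6][NH:7][O-:9]`. Its one carbon, C6, carries a single hydrogen and is drawn double-bonded to a nitrogen with two hydrogens and a formal plus charge. C6 is also joined to N7, which carries a hydrogen and is bonded to O9, and O9 bears a formal minus charge. The other reactant is dihydrogen, `[H][H]`, with its atoms named Ha and Hb.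

On the right stands `N[CH2:6][NH:7][OH:9]`, an open chain again. Ha-Hb breaks. C6-Ha forms and O9-Hb forms, in the same step, so the two atoms of dihydrogen end up at opposite ends of the carbon-nitrogen-oxygen stretch: Ha on carbon, Hb on oxygen. The charged nitrogen is now a neutral amino group, C6 is a saturated methylene carbon between two nitrogens, and O9 is a hydroxyl oxygen.

Put the two drawings next to each other and some features repeat. Each reaction starts with a reactant that holds a plus and a minus charge in one chain, and each ends in a product drawn neutral. Each uses up a double bond at carbon: carbon-carbon in the first reaction, carbon-nitrogen in the second. In each, two bonds form, and one of them goes to the oxygen drawn with the minus charge.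

Other features part ways. The first reaction ends in a ring and the second reaction in an open chain. The first reaction has four carbons, two of them methyl groups that stand aside, while the second reaction has one carbon in all. Back at the two drawings, one or more of the bonds that form or break in the second reaction end at a hydrogen atom, in the first reaction none does; both start from two molecules and end as one; the two are paired because their electronic barriers lie within 5.0 kcal/mol, their heavy atoms within three, they share no molecule and are not of one class.

Each barrier is counted from the separated molecules; all stand at ωB97M-V/def2-TZVP on geometries from B3LYP-D3(BJ)/def2-SVP in the gas phase. A frequency calculation at B3LYP-D3(BJ)/def2-SVP gives the zero-point and thermal terms; the temperature is 298.15 K. For the first reaction, in kcal/mol: 28.9 in electronic energy, 30.3 with zero-point energy, 29.3 as an enthalpy, 41.7 as a free energy (harmonic, 1 atm), 39.9 as a free energy (low modes after Grimme, 1 M). The barrier of the second reaction, kind by kind, in kcal/mol: 30.3 (electronic energy), 33.8 (with zero-point energy), 31.8 (enthalpy), 40.8 (free energy, harmonic, 1 atm), 38.9 (free energy, low modes after Grimme, 1 M). At 298.15 K a move of the standard state from 1 atm to 1 M takes 1.9 kcal/mol (RT ln 24.46) off both free-energy barriers: two molecules become one saddle point in each reaction. What is left of the last step once the standard state is set aside, about +0.2 in the first reaction and about 0.0 kcal/mol in the second, is the low modes' treatment after Grimme.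

The second reaction's barrier is the higher by 1.4 kcal/mol in electronic energy; in free energy (low modes after Grimme, 1 M) no more than 1.0 kcal/mol lies between the two. Step by step, the first reaction's barrier less the second's changes by -2.1 with zero-point energy, by +1.0 on the way to enthalpy, by +3.4 on the way to free energy and by +0.1 kcal/mol in the last step: together +2.4 kcal/mol, from -1.4 kcal/mol in electronic energy to +1.0 kcal/mol in free energy (low modes after Grimme, 1 M); a plus raises the first reaction's barrier against the second's. Of the four steps the step to free energy moves the gap most; among pairs of this kind (a hydrogen at the changing bonds in one reaction alone; both from two molecules to one) chosen as this one is, computed alike, in which one step leads at all, it is that step in 42 of every 100; what the step to free energy gives, zero-point energy takes back in part. Going from enthalpy to free energy (harmonic, 1 atm) moves the first reaction's barrier by +12.4 and the second reaction's by +9.0 kcal/mol: the first reaction's step is the higher by 3.4 kcal/mol. Of the first reaction's step of +12.4 kcal/mol from enthalpy to free energy (harmonic, 1 atm), translation gives +10.6, rotation +4.4, the vibrations -2.6 kcal/mol. The second reaction: translation +8.4, rotation +0.8, vibrations -0.2 kcal/mol: together the step of +9.0 kcal/mol from enthalpy to free energy (harmonic, 1 atm). The gap between the two steps comes from the motion of whole molecules (translation and rotation), 5.8 kcal/mol; 2.4 kcal/mol of it is taken back by the vibrations; in 82 of 100 pairs of this kind in which this step leads the larger of the two differences comes from the motion of whole molecules. In 67 of 100 pairs of this kind the zero-point step is the lower where a hydrogen is among the atoms whose bonds form or break; in this pair it is the other way round; here every pair of the kind is counted, whichever step leads, and only the two zero-point steps are compared.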